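`O=[C:6]=[N:1][NH:9][CH:2]=O`

A ring of four reacting atoms at the saddle point, N1, C2, N9 and C6, carries every bond change of the step `O=[C:6]=[N:1][NH:9][CH:2]=O>>O=[C:6]1[N:1]([CH:2]=O)[NH:9]1`. In this step, as in every member of its class, two carbon-nitrogen bonds form, a carbon-nitrogen bond breaks and a carbon-nitrogen double bond becomes a single bond; the members are steps that start from one molecule, all from a public data set and recomputed here. Of a structure only the changing bonds, and which of them have an atom in common, decide on membership; 10 non-hydrogen atoms is the largest member's size. Reactant and product are isomers. The reactant is one open chain with a doubly bonded oxygen at each end. At one end stands an isocyanate group, in which C6 carries two double bonds, one to its oxygen and one to N1. N1 bears no hydrogen and is singly bonded to N9. N9 bears one hydrogen and the formyl group, whose carbon C2 carries a hydrogen and the second oxygen. The formyl group changes its nitrogen: N9-C2 breaks and C2-N1 forms. At the isocyanate carbon, N9-C6 forms and N1-C6 drops to a single bond. The product, `O=[CH:2][N:1]1[NH:9][C:6]1=O`, contains a new three-membered ring of N1, N9 and C6, in which C6 is a carbonyl carbon bonded to both nitrogens, N1 bears the formyl group and N9 bears a hydrogen. In this class one molecule passes through the saddle point; level, geometries and harmonic frequencies: B3LYP-D3(BJ)/def2-SVP, gas phase; both barriers count from the minimum at the reactant end of the path. To the electronic barrier is added the change in zero-point energy, the energy that a molecule's vibrations keep even at absolute zero. The electronic barrier of this step, 66.5 kcal/mol, becomes 64.9 kcal/mol with zero-point energy: the correction amounts to -1.6 kcal/mol. In the 97 steps counted for this class the median correction is -1.9 kcal/mol, four in five from -3.4 kcal/mol to -1.0 kcal/mol; this step's correction lies inside that range. For a further step of the class: its electronic barrier less 1.9 kcal/mol, margin 1.5 kcal/mol: enough in at least four of five counted steps. Applied here the rule yields 64.6 kcal/mol, the calculation 64.9 kcal/mol; that leaves 0.3 kcal/mol, which is inside the margin. On the same geometries the more reliable ωB97M-V/def2-TZVP gives this step an electronic barrier of 58.8 kcal/mol.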